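The forecaster's first thought on seeing `c1ccc(C[N:5]=[N+:8]=[N-:9])cc1.C[C:2]#[C:6]Br>>C[c:2]1[n:5](Cc2ccccc2)[n:8][n:9][c:6]1Br` is that the bromine on C6 should decide how the two new bonds share the work. As drawn, from left to right, this step is a 1,3-dipolar cycloaddition of an azide to an alkyne. Partner A is `[N-:9]=[N+:8]=[N:5]Cc1ccccc1`, which bears N5, N8 and N9, and partner B is `C[C:2]#[C:6]Br`, which bears C2 and C6. Let us read the drawing on the board before we go on. N5 carries the benzyl group, N8 stands in the middle of the azide, and N9 is its terminal nitrogen. C2 carries the methyl group and C6 carries the bromine. The bond N5-C2 forms on one side and N9-C6 forms on the other, so a triazole ring of five atoms closes in the product.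

Now we follow the forecaster through its reasoning. The forecaster reasoned that bromine should lower the acceptor orbital of the alkyne and make C6 the more polarizable end. It reasoned, mistakenly, that N9 should be the more nucleophilic end of the azide; that end is in fact the substituted nitrogen, N5. The forecaster expected N5-C2 to sit longer, with the methyl group on C2 near the benzyl group on N5 delaying that contact. The forecaster pictured a transition state with the bond on the bromine side the shorter of the two.

For the barrier, the forecaster argued that bromine should activate the alkyne somewhat against a plain dialkyl alkyne. It thought that the two substituents on the triple bond should take back part of that gain, and that the methyl group facing the benzyl group should do the same. For the position of the saddle point, the forecaster reasoned that forming the triazole should release a great deal of energy. It concluded that the transition state should come early, with long forming bonds.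

Now we turn to the calculation and stay with geometry for a while. The reacting atoms at the saddle point form a ring of five atoms. The optimised structure has a single imaginary frequency of 411i cm-1. That mode moves both contacts: of the stretching of the two forming bonds in the imaginary mode, N5-C2 makes up 36%. On the methyl side of the ring we read N5-C2 at 2.22 Å at the transition state. The forecast of 2.32 Å for N5-C2 turned out 0.10 Å too long, which counts as a hit. Across the ring, on the bromine side, the saddle point has N9-C6 at 2.21 Å. The forecast of 2.18 Å for N9-C6 turned out 0.03 Å too short, which counts as a hit. Set side by side, N5-C2 at the transition state, 2.22 Å, and N9-C6, 2.21 Å, are about the same. For scale, the finished ring has N5-C2 at 1.36 Å at the product end of the path and N9-C6 at 1.35 Å.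

Time for energies: unless something else is named, an energy here is an electronic energy at ωB97M-V/def2-TZVP on geometries from B3LYP-D3(BJ)/def2-SVP in the gas phase and a barrier is counted from the separated molecules. We start with what it costs to bend the two molecules into their saddle-point shapes. The bill opens with 17.4 kcal/mol of electronic energy to distort partner A into its transition-state shape at B3LYP-D3(BJ)/def2-SVP in the gas phase. Next to it stands 11.3 kcal/mol of electronic energy to distort partner B into its transition-state shape at B3LYP-D3(BJ)/def2-SVP in the gas phase. Against that bill we write an electronic interaction energy of -13.4 kcal/mol between the two distorted partners at the transition state at B3LYP-D3(BJ)/def2-SVP in the gas phase. How do the frontier orbitals of the two molecules face each other? The gap from the HOMO of partner A to the LUMO of partner B at B3LYP-D3(BJ)/def2-SVP, 7.2 eV, is larger than the gap from the HOMO of partner B to the LUMO of partner A at B3LYP-D3(BJ)/def2-SVP, 6.0 eV. With those entries on the board, we come to the height of the barrier itself. On the geometries optimised at B3LYP-D3(BJ)/def2-SVP, the saddle point's and those of the minima on both sides, the barrier in electronic energy above the separated molecules in the gas phase comes to 15.2 kcal/mol at B3LYP-D3(BJ)/def2-SVP, 18.9 kcal/mol at B3LYP-D3(BJ)/def2-TZVP, 18.5 kcal/mol at PBE0-D3(BJ)/def2-TZVP, 22.9 kcal/mol at ωB97X-D/def2-TZVP and 20.5 kcal/mol at ωB97M-V/def2-TZVP. The blind forecast of 24.5 kcal/mol for the barrier in electronic energy above the separated molecules at ωB97M-V/def2-TZVP//B3LYP-D3(BJ)/def2-SVP in the gas phase turned out 4.0 kcal/mol too high. Beyond the saddle point the path runs on to the triazole, and the calculation gives a -79.8 kcal/mol reaction energy between the separate, relaxed molecules of the two sides, in electronic energy at ωB97M-V/def2-TZVP//B3LYP-D3(BJ)/def2-SVP in the gas phase.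

One question remains, and for it we need bond orders: by bond order is meant the Wiberg bond order in the IAO basis, by charge the IAO charge, at B3LYP-D3(BJ)/def2-SVP. At the saddle point the two new contacts carry an N5-C2 bond order of 0.26 at the transition state and an N9-C6 bond order of 0.28. Inside the two partners we read an N5-N8 bond order of 1.45, an N8-N9 bond order of 2.15 and a C2-C6 bond order of 2.46. Measured against the whole path, N5-C2 has made 20% of its change in bond order, and N9-C6 has made 21% of its change in bond order. The two forming bonds have made 21% of their change in bond order on average. N9-C6 and N5-C2 are about equally far along at the transition state. Along the path the bonds change in one stage. On where the saddle point sits, the blind forecast that the transition state would be early holds: the saddle point is early.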